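Begin with the drawing: in `C[C:5](N)=[O:3].C[CH2:1][N:2]=O>>C[C:5](N)([O:3][CH2:1]C)[N:2]=O`, C5 is the carbonyl carbon of acetamide and bears a methyl group and an amino group, and C1 is the methylene carbon of nitrosoethane and bears a methyl group and the nitroso nitrogen N2. The steps of its class are taken from two public data sets and computed anew: those in which the same pattern of bonds between the same elements forms, breaks and changes in order. Two molecules meet here, and neither carries a ring or a formal charge as drawn. Acetamide is a plain primary amide: C5 has its methyl group, its amino group with two hydrogens on the nitrogen, and a double bond to O3. Nitrosoethane is an ethyl group on a nitroso group: C1 has two hydrogens and the methyl group, and N2 is bonded to C1 and double-bonded to its own oxygen. That oxygen has no label, and neither its bond to N2, nor the amino group, nor either methyl group is among the bonds that change. Four bonds are involved. C1-N2 breaks, and the ethyl group is lost from the nitrogen. C1-O3 forms, and that same ethyl group ends up on the amide oxygen. N2-C5 forms, and the nitroso nitrogen ends up on the carbonyl carbon. C5-O3 drops to a single bond. All of this happens in the same step, and at the saddle point the reacting atoms form a ring of four atoms: C1, N2, C5 and O3. No hydrogen changes its place. What is new in the product is an ethoxy group and a nitroso group on C5, a carbon that now bears four single bonds, to the methyl group, the amino group, O3 and N2. Geometries from B3LYP-D3(BJ)/def2-SVP; on them electronic energies in the gas phase, barriers from the separated molecules. The barrier of this step: 68.4 kcal/mol at M06-2X/def2-TZVP; 66.8 kcal/mol at ωB97M-V/def2-TZVP; the move, -1.6 kcal/mol. Its class, 121 steps computed alike, has a median of -1.0 kcal/mol for that change, with eight of ten from -2.4 kcal/mol to -0.1 kcal/mol: this step lies inside that span. What to allow for on a next step of this class computed alike: 1.4 kcal/mol around the barrier at M06-2X/def2-TZVP with the class's median added, as in eight of ten or more of these steps. For this step too the sum came within the allowance: 67.4 kcal/mol, 0.6 kcal/mol from its barrier at ωB97M-V/def2-TZVP; without the median added the miss is 1.6 kcal/mol; this step is one of the 121 steps counted.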